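Two bonds have to change in `Fc1c(F)c(F)c(S[C:3]([O:2][CH2:5][CH:1]=[CH2:8])=[S:7])c(F)c1F>>Fc1c(F)c(F)c(S[C:3](=[O:2])[S:7][CH2:8][CH:1]=[CH2:5])c(F)c1F`: S7-C8 has to be made and O2-C5 has to be broken. The step drawn here, read from left to right, is a concerted [3,3] rearrangement of an O-allylic thiono compound to the S-allylic thiolo compound.

Start on the left, with the reactant `[CH2:8]=[CH:1][CH2:5][O:2][C:3](=[S:7])Sc1c(F)c(F)c(F)c(F)c1F`. Its centre is C3, a carbon with three neighbours: S7 by a double bond, O2 by a single bond, and a second sulfur by a single bond. That second sulfur carries a pentafluorophenyl group, a six-membered carbon ring with the sulfur on one ring carbon and a fluorine on each of the other five. O2 carries the allyl chain. The chain runs from C5, a methylene group bonded to O2, to C1, which bears one hydrogen, and on through a double bond to C8, the methylene end. The chain has no substituents: C5, C1 and C8 carry hydrogens alone, apart from their bonds within the chain and the bond from C5 to O2.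

Now the right side, the product `[CH2:5]=[CH:1][CH2:8][S:7][C:3](=[O:2])Sc1c(F)c(F)c(F)c(F)c1F`. The same three-carbon chain is there, turned round. C8 is now a methylene group bonded to S7, C1 still bears its one hydrogen, and C5 has become the methylene end. C3 keeps its three neighbours, with O2 now held by the double bond and S7 by a single bond. The pentafluorophenyl group and its sulfur stand on C3 on both sides, drawn alike.

Going through the remaining bonds of the drawing, C3-O2 rises to a double bond and S7-C3 drops to a single bond. In the chain, C5-C1 rises to a double bond and C1-C8 drops to a single bond. So the chain changes its point of attachment from oxygen to sulfur, and it reverses which of its end carbons holds the heteroatom. At the saddle point, S7, C3, O2, C5, C1 and C8 form a ring of six atoms, and its shape is a boat.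

How far have S7-C8 and O2-C5 come at that saddle point?

Energies are electronic, at B3LYP-D3(BJ)/def2-SVP in the gas phase, counted from the minimum at the reactant end of the path; how far a bond has come means the share made of its change in Wiberg bond order between the path's two ends. 22.2 kcal/mol up to the saddle point, -13.3 kcal/mol from end to end of the path. The saddle point has S7-C8 at 2.68 Å (bond order 0.25) and O2-C5 at 1.91 Å (bond order 0.41). The 205 steps of its class, computed alike, have a median of 42% for how far the two forming and breaking bonds have come at the saddle point, and eight of ten lie between 40% and 44%; here it is 39% on the mean: this step lies at the lower edge of that span, within a point of its end. Of these steps the half with a reaction energy of -11.7 kcal/mol or under has its saddle points at a median of 41%, the other half at 43%: 2 points apart, the more downhill half the less far along, but step by step the tie is weak (a correlation of +0.47 between reaction energy and progress; under +0.50): in this class the two halves do not part clearly; this step is of the more downhill half. Three classes, computed alike and ordered by their median reaction energies, each with that median and, behind it, the median of how far the bonds have come at its saddle points: 63 steps of the kind a 1,3-dipolar cycloaddition of a nitrile imine to a nitrile: -79.2 kcal/mol, 17%; this step's own class, 205 steps: -11.7 kcal/mol, 42%; 155 steps of the kind a 1,3-borotropic shift of an allylboron compound: +4.5 kcal/mol, 54%. In 0 of every 100 steps of this step's class the bond that stands in S7-C8's place is further along at the saddle point than the one in O2-C5's, in 77 the other way round; in 23 the two are level or no call can be made; in this step O2-C5 is the further along. Eight of ten or more of the steps of this step's class keep within 2 points of its median; allow for as much on a next step of the class.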